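The molecule `C[C:7]#[N+:8][CH2-:1]` has a reacting chain of three atoms: C7, N8 and C1. C7 carries a methyl group and is joined by a triple bond to N8, which bears the formal positive charge. N8 is joined by a single bond to C1, a methylene end with the formal negative charge. The alkene `C[C:5](C)=[CH:3]OC(F)(F)F` has a double bond between C5 and C3. C5 carries two methyl groups and no hydrogen, while C3 carries one hydrogen and a trifluoromethoxy group, bound through its oxygen. The ends of the chain are thus C7 and C1, and the ends of the alkene are C3 and C5. The step as drawn is `C[C:7]#[N+:8][CH2-:1].C[C:5](C)=[CH:3]OC(F)(F)F>>C[C:7]1=[N:8][CH2:1][C:5](C)(C)[C@@H:3]1OC(F)(F)F`. As drawn, from left to right, this step is a 1,3-dipolar cycloaddition of a nitrile ylide to an alkene. Two bonds form: C7-C3 joins the carbon with the methyl group to the carbon with the oxygen, and C1-C5 joins the methylene end to the carbon with the two methyl groups. C3-C5 drops to a single bond, and C7-N8 drops from a triple to a double bond. The product is a five-membered ring with one nitrogen atom, and the formal charges of the chain are gone from it. Open are the height of the barrier, the place of the transition state on the path, and the order in which C7-C3 and C1-C5 change.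

Unless something else is named, barriers are counted from the complex of the two partners and given in electronic energy, in the gas phase, at B3LYP-D3(BJ)/def2-SVP. The bond orders are of Wiberg's kind, in the IAO basis and the charges are IAO charges. Where does the transition state lie? 37% of the stretch of the path in which the bonds change lies before the transition state. How high is the climb to it? The saddle point stands at a barrier of 12.7 kcal/mol above the complex of the two partners, in electronic energy at B3LYP-D3(BJ)/def2-SVP in the gas phase. Beside this value stands a barrier of 13.9 kcal/mol above the complex of the two partners, in electronic energy at ωB97M-V/def2-TZVP//B3LYP-D3(BJ)/def2-SVP in the gas phase. How far have the forming bonds come at that point? The two forming bonds have made 23% of their change in bond order at the transition state, on average: by that measure (under 40% early, over 60% late) it is early; where it lies on the way, in per cent of the stretch, is another measure. Which of the two new bonds has come further there? C7-C3 and C1-C5 are about equally far along at the transition state. And along the whole path, do C7-C3 and C1-C5 change together or one after the other? Along the path C7-C3 and C1-C5 change together. In the calculation, along the path the bonds change in one stage. C7-C3 has made half of its change by 55% of the stretch of the path in which the bonds change, and C1-C5 has made half of its change by 55% of that stretch.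

The atoms to watch are C7 and C3, and C1 and C5: 51% of the way along the stretch of the path in which the bonds change, the electronic energy at B3LYP-D3(BJ)/def2-SVP in the gas phase lies 9.9 kcal/mol above the complex of the two partners; C7-C3 measures 2.20 Å (bond order 0.42), C1-C5 measures 2.37 Å (0.40). The same two pairs of atoms stand as follows at a point close to the close of the stretch: 99% of the way along that stretch, the energy lies at -46.4 kcal/mol; C7-C3 measures 1.68 Å (bond order 0.91), C1-C5 measures 1.71 Å (0.91). At 99% of that stretch the path is not yet at its end: the energy there lies 16.6 kcal/mol above the minimum at the product end of the path. The calculation gives a reaction energy that comes to -63.0 kcal/mol between the minima at the two ends of the path, in electronic energy at B3LYP-D3(BJ)/def2-SVP in the gas phase. On the same geometries the more reliable ωB97M-V/def2-TZVP gives this step a reaction energy of -72.0 kcal/mol.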